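Two bonds have to be made and one broken in `O=[N+]([O-])c1cccc(C[C:5]#[CH:4])c1.C1CO[BH:8]O1>>O=[N+]([O-])c1cccc(C/[CH:5]=[CH:4]/[B:8]2OCCO2)c1`: C4-B8 and C5-H8 form, and B8-H8 breaks. The step drawn here, read from left to right, is a hydroboration of an alkyne by a free monomeric borane, boron and hydrogen adding to one side over four centres.

On the left, C4 is the end carbon of the triple bond and carries a hydrogen, while C5 carries the methylene link to a benzene ring with a nitro group in the meta position. B8 stands in a five-membered ring with two oxygens and two carbons, and it carries H8. That ring is drawn unchanged on the right, where B8 is bonded to C4 and the former H8 to C5. C4-C5, a triple bond on the left, is drawn there as a double bond.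

The saddle point of this step and the minima on both sides were optimised at B3LYP-D3(BJ)/def2-SVP. Three further levels, M06-2X/6-31G(d), M06-2X/6-311+G(d,p) and M06-2X/def2-TZVP, enter as single points on those geometries; they share a functional, differ in basis set and are taken here in that order. Two questions are open. How high does the saddle point stand above the separated molecules, and how far does that number differ from level to level? What is the energy between the two sides of the reaction at each level?

The setting, unless another is named: electronic energy, B3LYP-D3(BJ)/def2-SVP, the gas phase, with a barrier measured from the separated molecules. The shifts come before the barriers. For the first single point, from B3LYP-D3(BJ)/def2-SVP to M06-2X/6-31G(d)//B3LYP-D3(BJ)/def2-SVP the barrier, counted from the separated molecules, moves by 0.6 kcal/mol: the two values count as about the same; both barriers are in electronic energy in the gas phase. With the second, from B3LYP-D3(BJ)/def2-SVP to M06-2X/6-311+G(d,p)//B3LYP-D3(BJ)/def2-SVP the barrier, counted from the separated molecules, rises by 2.4 kcal/mol; both barriers are in electronic energy in the gas phase. The third closes the series: from B3LYP-D3(BJ)/def2-SVP to M06-2X/def2-TZVP//B3LYP-D3(BJ)/def2-SVP the barrier, counted from the separated molecules, rises by 3.1 kcal/mol; both barriers are in electronic energy in the gas phase.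

Now the barriers themselves, in the same order of levels. In the calculation, the starting value is a barrier of 30.4 kcal/mol in electronic energy above the separated molecules at B3LYP-D3(BJ)/def2-SVP in the gas phase. The first single point returns a barrier of 31.0 kcal/mol in electronic energy above the separated molecules at M06-2X/6-31G(d)//B3LYP-D3(BJ)/def2-SVP in the gas phase. The second returns a barrier of 32.8 kcal/mol in electronic energy above the separated molecules at M06-2X/6-311+G(d,p)//B3LYP-D3(BJ)/def2-SVP in the gas phase. The third returns a barrier of 33.5 kcal/mol in electronic energy above the separated molecules at M06-2X/def2-TZVP//B3LYP-D3(BJ)/def2-SVP in the gas phase.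

The two sides of the reaction are taken in the same sequence. Here the starting value is a reaction energy that comes to -53.6 kcal/mol in electronic energy between the separate, relaxed molecules of the two sides at B3LYP-D3(BJ)/def2-SVP in the gas phase. The first single point yields a reaction energy that comes to -51.5 kcal/mol in electronic energy between the separate, relaxed molecules of the two sides at M06-2X/6-31G(d)//B3LYP-D3(BJ)/def2-SVP in the gas phase. The second yields a reaction energy that comes to -49.1 kcal/mol in electronic energy between the separate, relaxed molecules of the two sides at M06-2X/6-311+G(d,p)//B3LYP-D3(BJ)/def2-SVP in the gas phase. The third yields a reaction energy that comes to -47.7 kcal/mol in electronic energy between the separate, relaxed molecules of the two sides at M06-2X/def2-TZVP//B3LYP-D3(BJ)/def2-SVP in the gas phase.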